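The reactant `CO[C:7](=O)[C@:6]1(C)[CH:9]=[CH:5][CH:3]=[C:8]1Br` is a five-membered ring with one saturated carbon, C6. That carbon carries a methyl group and the ester group, whose carbonyl carbon is C7. C6 has two ring neighbours: C9, which bears a hydrogen, and C8, which bears the bromine. The remaining ring atoms, C5 and C3, each bear a hydrogen, and the ring as drawn holds two double bonds, C9-C5 and C3-C8.

The ester group can move from C6 to either neighbour. The shift away from the group is drawn as `CO[C:7](=O)[C@:6]1(C)[CH:9]=[CH:5][CH:3]=[C:8]1Br>>CO[C:7](=O)[C@H:9]1[C:6](C)=[C:8](Br)[CH:3]=[CH:5]1`. Here C7-C9 forms and C7-C6 breaks. C9 becomes a saturated carbon with a hydrogen and the ester group, C9-C5 and C3-C8 drop to single bonds, and C5-C3 and C6-C8 rise to double bonds with the bromine still on C8. The shift onto the substituted carbon is drawn as `CO[C:7](=O)[C@:6]1(C)[CH:9]=[CH:5][CH:3]=[C:8]1Br>>CO[C:7](=O)[C@:8]1(Br)[C:6](C)=[CH:9][CH:5]=[CH:3]1`. Here C7-C8 forms and C7-C6 breaks. C8 becomes a saturated carbon that carries both the bromine and the ester group, C9-C5 and C3-C8 drop to single bonds, and C5-C3 and C6-C9 rise to double bonds.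

The forecaster reasoned that C7 arriving at C8 would meet a carbon shielded by a large halogen. The forecaster argued that this path would also build a new quaternary centre next to the methyl-bearing carbon. It thought that giving up the vinyl bromide would be a further penalty. C9 should be open to the incoming carbon, and the bromine should stay conjugated in the diene. The forecaster expected that the shift away from the group would have the lower barrier. It guessed a size for the gap between the two barriers as well.

Unless something else is named, an energy here is an electronic energy at ωB97M-V/def2-TZVP on geometries from B3LYP-D3(BJ)/def2-SVP in the gas phase, and a barrier is counted from the reactant at its lowest located minimum. On the ordering of the two paths, the blind forecast that the shift away from the group path would have the lower barrier holds: the barrier in electronic energy above the reactant at its lowest located minimum at ωB97M-V/def2-TZVP//B3LYP-D3(BJ)/def2-SVP in the gas phase on the shift away from the group path, 31.2 kcal/mol, is lower than that on the shift onto the substituted carbon path, 35.8 kcal/mol. The blind forecast of 3.0 kcal/mol for the gap by which the shift away from the group path would lie below the other, both barriers taken in electronic energy above the reactant at its lowest located minimum at ωB97M-V/def2-TZVP//B3LYP-D3(BJ)/def2-SVP in the gas phase, came out 1.6 kcal/mol too small, which counts as a hit. The shift away from the group path is favoured over the shift onto the substituted carbon path, of the paths computed, and the barrier in electronic energy above the reactant at its lowest located minimum at ωB97M-V/def2-TZVP//B3LYP-D3(BJ)/def2-SVP in the gas phase of the shift away from the group path lies 4.6 kcal/mol below that of the shift onto the substituted carbon path.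

What do the two saddle points look like? By bond order is meant the Wiberg bond order in the IAO basis, at B3LYP-D3(BJ)/def2-SVP. Start with the atoms around C7 on the shift away from the group: C7-C9 at the transition state of the shift away from the group path, 1.88 Å, and C7-C6, 1.88 Å, are about the same. On average the two forming and breaking bonds stand at 49% of their change in bond order at the transition state of the shift away from the group path, with a synchronicity of 0.93 at the transition state of the shift away from the group path. Turning to the shift onto the substituted carbon, where C8 receives C7, C7-C8 at the transition state of the shift onto the substituted carbon path, 1.94 Å, and C7-C6, 1.96 Å, are about the same. On average the two forming and breaking bonds stand at 50% of their change in bond order at the transition state of the shift onto the substituted carbon path, with a synchronicity of 0.84 at the transition state of the shift onto the substituted carbon path. The transition state is central in both paths.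

Set side by side, the mean share of their change in bond order that the two forming and breaking bonds have made at the transition state of the shift onto the substituted carbon path, 50%, and that at the transition state of the shift away from the group path, 49%, are about the same. For the balance between the two bonds, the synchronicity at the transition state of the shift onto the substituted carbon path, 0.84, is smaller than that at the transition state of the shift away from the group path, 0.93. The bond that breaks on both paths can be compared directly: C7-C6 at the transition state of the shift away from the group path, 1.88 Å, is shorter than that bond at the transition state of the shift onto the substituted carbon path, 1.96 Å.

Does the C7-C6 distance at the transition state go along with the barrier here?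

In this pair the lower barrier in electronic energy above the reactant at its lowest located minimum at ωB97M-V/def2-TZVP//B3LYP-D3(BJ)/def2-SVP in the gas phase goes with the shorter C7-C6 distance at the transition state.

Now the reaction energies. The reaction energy in electronic energy between the separate, relaxed molecules of the two sides at ωB97M-V/def2-TZVP//B3LYP-D3(BJ)/def2-SVP in the gas phase on the shift onto the substituted carbon path, 0.8 kcal/mol, is higher than that on the shift away from the group path, -2.6 kcal/mol. A second pair of barriers completes the comparison: the barrier in electronic energy above the reactant at its lowest located minimum at B3LYP-D3(BJ)/def2-SVP in the gas phase on the shift away from the group path, 29.2 kcal/mol, is lower than that on the shift onto the substituted carbon path, 33.2 kcal/mol.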